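Here is the step on the board, and you read it group by group: `C[C:8](=[CH2:2])[CH-:5][N+:7](c1ccoc1)=[CH2:1]>>C[C:8]1=[CH:5][N:7](c2ccoc2)[CH2:1][CH2:2]1`. What sits on the reacting atoms? C1 is a methylene end, double-bonded to N7, and N7 carries the formal positive charge and a furan ring. Next to N7 stands C5, with one hydrogen and the formal negative charge. C5 is joined to C8, which carries a methyl group and the second methylene end, C2. What must change? On the right, C1-C2 forms. N7-C1 drops to a single bond, C8-C2 drops to a single bond, and C5-C8 rises to a double bond. The product holds a five-membered ring of C1, C2, C8, C5 and N7. As drawn, from left to right, this step is a 1,5-electrocyclisation of a C-vinyl azomethine ylide.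

Where do the structures come from? The saddle point and the minima on both sides were optimised at B3LYP-D3(BJ)/def2-SVP, and every other level you meet today is a single point on those geometries. So ask two things. How high is the barrier at each level? And how large is each shift against the geometry's own level? Unless something else is named, an energy here is an electronic energy at B3LYP-D3(BJ)/def2-SVP in the gas phase and a barrier is counted from the reactant at its lowest located minimum. This step has a barrier that comes to 7.8 kcal/mol above the reactant at its lowest located minimum, in electronic energy at B3LYP-D3(BJ)/def2-SVP in the gas phase.

What do the other levels give on the same structures? The first single point brings a barrier that comes to 8.8 kcal/mol above the reactant at its lowest located minimum, in electronic energy at M06-2X/def2-TZVP//B3LYP-D3(BJ)/def2-SVP in the gas phase. Two more share one functional and differ in basis set. With the first basis set you read a barrier that comes to 6.9 kcal/mol above the reactant at its lowest located minimum, in electronic energy at PBE0-D3(BJ)/def2-SVP//B3LYP-D3(BJ)/def2-SVP in the gas phase. With the second you read a barrier that comes to 7.5 kcal/mol above the reactant at its lowest located minimum, in electronic energy at PBE0-D3(BJ)/def2-TZVP//B3LYP-D3(BJ)/def2-SVP in the gas phase. The remaining level brings a barrier that comes to 8.3 kcal/mol above the reactant at its lowest located minimum, in electronic energy at ωB97X-D/6-311+G(d,p)//B3LYP-D3(BJ)/def2-SVP in the gas phase.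

Now the other end of the path: where does the product lie? For the step as a whole, the calculation has a -44.8 kcal/mol reaction energy between the reactant and the product, each at its lowest located minimum, in electronic energy at B3LYP-D3(BJ)/def2-SVP in the gas phase. The first single point brings a -46.7 kcal/mol reaction energy between the reactant and the product, each at its lowest located minimum, in electronic energy at M06-2X/def2-TZVP//B3LYP-D3(BJ)/def2-SVP in the gas phase. The pair with the shared functional brings a -51.1 kcal/mol reaction energy between the reactant and the product, each at its lowest located minimum, in electronic energy at PBE0-D3(BJ)/def2-SVP//B3LYP-D3(BJ)/def2-SVP in the gas phase and a -48.0 kcal/mol reaction energy between the reactant and the product, each at its lowest located minimum, in electronic energy at PBE0-D3(BJ)/def2-TZVP//B3LYP-D3(BJ)/def2-SVP in the gas phase. The remaining level brings a -49.4 kcal/mol reaction energy between the reactant and the product, each at its lowest located minimum, in electronic energy at ωB97X-D/6-311+G(d,p)//B3LYP-D3(BJ)/def2-SVP in the gas phase.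

Back to the barrier, then, and to the shifts, in the same order. For the first basis set of the pair, with B3LYP-D3(BJ)/def2-SVP as the reference, PBE0-D3(BJ)/def2-SVP//B3LYP-D3(BJ)/def2-SVP moves the barrier, counted from the reactant at its lowest located minimum, by no more than 0.9 kcal/mol, in electronic energy in the gas phase: the two values count as about the same. For the second, with B3LYP-D3(BJ)/def2-SVP as the reference, PBE0-D3(BJ)/def2-TZVP//B3LYP-D3(BJ)/def2-SVP moves the barrier, counted from the reactant at its lowest located minimum, by no more than 0.3 kcal/mol, in electronic energy in the gas phase: the two values count as about the same. For the remaining level, with B3LYP-D3(BJ)/def2-SVP as the reference, ωB97X-D/6-311+G(d,p)//B3LYP-D3(BJ)/def2-SVP moves the barrier, counted from the reactant at its lowest located minimum, by no more than 0.5 kcal/mol, in electronic energy in the gas phase: the two values count as about the same.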